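The fluoro member: `O=[C:5]=[CH:6]F.FC(F)(F)c1cccc([CH:2]=[O:7])c1>>O=[C:5]1[C@@H:6](F)[C@H:2](c2cccc(C(F)(F)F)c2)[O:7]1`

The trifluoromethyl member: `O=[C:5]=[CH:6]C(F)(F)F.FC(F)(F)c1cccc([CH:2]=[O:7])c1>>O=[C:5]1[C@H:6](C(F)(F)F)[C@@H:2](c2cccc(C(F)(F)F)c2)[O:7]1`

The pair shown is made of two reactions of a single class: from left to right as drawn, a [2+2] cycloaddition of a ketene with a carbonyl compound to a beta-lactone each time.

One change separates the two reactions: a fluorine atom on the ketene in the fluoro member, a trifluoromethyl group on the ketene in the trifluoromethyl member. Note to self, don't mix this group up with the trifluoromethyl group on the benzene ring: that one belongs to the aldehyde in both members and is not the one that varies.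

Left-hand side, each member: two separate molecules. One is the ketene, with C5 doubly bonded to its oxygen and to C6. The other is the aldehyde, with C2 doubly bonded to O7 and attached to the benzene ring, the ring's trifluoromethyl group standing meta to C2.

Right-hand side, each member: one molecule, a four-membered ring made of C5, C6, C2 and O7. This is the beta-lactone, and C6 and C2 are now stereocentres, with a configuration drawn at each.

Same bond changes in both members. Two bonds form, C6-C2 and C5-O7, each joining atoms that stand in different molecules on the left. C6-C5 drops to a single bond, and C2-O7 drops to a single bond.

The varied group stands directly on C6 on both sides, which puts it on an atom whose bonds change: C6 is an end of C6-C2 and of C6-C5. On the right, that makes it a substituent on the ring itself.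

Either member's reaction energy is a difference between the separate, relaxed molecules of the two sides: right-hand side less left-hand side; only the level changes; the reaction energies stay electronic and in the gas phase; at neither level is a structure relaxed again: reactants and products stand as optimised at B3LYP-D3(BJ)/def2-SVP; which member has the lower, that is the more negative, reaction energy is said only for differences above 1.0 kcal/mol.

At M06-2X/def2-TZVP, -40.3 kcal/mol is computed as the reaction energy of the fluoro member, -27.3 kcal/mol as that of the trifluoromethyl member, so that the fluoro member lies 13.0 kcal/mol lower.

At ωB97M-V/def2-TZVP the fluoro member shows a reaction energy of -41.7 kcal/mol, the trifluoromethyl member one of -29.1 kcal/mol; the fluoro member's reaction energy is the lower of the two, by 12.6 kcal/mol.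

The difference, the trifluoromethyl member's reaction energy less the fluoro member's, is itself a reaction energy: that of a formal exchange, the trifluoromethyl member's reaction run forwards and the fluoro member's run backwards.

As the level changes, the fluoro member's reaction energy shifts by -1.4 kcal/mol, the trifluoromethyl member's by -1.8 kcal/mol; the difference between the two changes by 0.4 kcal/mol, from +13.0 kcal/mol to +12.6 kcal/mol.

Within the class (461 counted pairs from 357 reactions), by size, reaction energies shift by 1.6 kcal/mol in the median and differences change by 0.3 kcal/mol; eight in ten differences change by no more than 0.5 kcal/mol; 388 pairs can be ranked at M06-2X/def2-TZVP, and at ωB97M-V/def2-TZVP the ranking is unchanged in 384, reversed in none and lost, as too close, in 4; this pair was itself counted.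

If the pair is a new one of this class, the difference at M06-2X/def2-TZVP serves as the estimate at ωB97M-V/def2-TZVP, to within 0.5 kcal/mol eight times out of ten; the ranking is kept in 384 of 388 ranked pairs; the 0.3 kcal/mol of a difference compares with 1.6 kcal/mol for a reaction energy on its own: at least double; the counts compare one setting with the other and give no verdict on either level.

In this pair the difference changes by 0.4 kcal/mol, within the rule's 0.5 kcal/mol; at M06-2X/def2-TZVP as at ωB97M-V/def2-TZVP, the lower reaction energy belongs to the fluoro member.

How often such an estimate holds was counted on some computed cases of the class; for further cases it may hold less often.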